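The question is which bonds have to be made and which broken in `O=c1o[cH:3][cH:9][cH:4][c:2]1C(F)(F)F.CN(C)C(=O)[C:1]#[CH:6]>>CN(C)C(=O)[C:1]1=[CH:6][C@H:3]2OC(=O)[C@:2]1(C(F)(F)F)[CH:4]=[CH:9]2`, and what each molecule of this step is.

The step drawn here, read from left to right, is a Diels-Alder reaction of a 2-pyrone with an alkyne.

C2-C1 and C3-C6 have to be made, and the drawing shows no bond that breaks. The left side holds two molecules. The pyrone is a six-membered ring of five carbons and one oxygen, and a carbonyl carbon stands next to that ring oxygen. C2 is bonded to this carbonyl carbon and carries the trifluoromethyl group. C3 is bonded to the ring oxygen and carries a hydrogen, as do C9 and C4, which link C3 to C2. The second molecule is an alkyne with a triple bond between C1 and C6. C1 carries the dimethylamide group, joined through its carbonyl carbon, and C6 carries a hydrogen.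

The right side holds one molecule, a bridged lactone. Its six-membered carbon ring runs through C1, C6, C3, C9, C4 and C2, and the ring oxygen and the carbonyl carbon form a two-atom bridge between C3 and C2. C1-C6 becomes a double bond. C9-C3 drops to a single bond, C2-C4 drops to a single bond, and C4-C9 rises to a double bond. C2 now has four carbon neighbours: C1, C4, the lactone carbonyl carbon and the carbon of the trifluoromethyl group. C3 now has C6, C9, the ring oxygen and its hydrogen as neighbours.

A reaction energy is the difference between the separate, relaxed molecules of the two sides; both levels are run on one set of geometries, from B3LYP-D3(BJ)/def2-SVP; the energies are electronic, in the gas phase.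

From B3LYP/def2-SVP to B3LYP-D3(BJ)/def2-SVP this step's reaction energy goes from -26.0 kcal/mol to -37.6 kcal/mol; that is a shift of -11.6 kcal/mol.

In this class, with 389 steps counted, the median shift is -9.0 kcal/mol, with eight of ten between -10.6 kcal/mol and -7.8 kcal/mol; this step is among those counted and lies under that span.

As to a further step of the class, take 9.0 kcal/mol off its reaction energy at B3LYP/def2-SVP to estimate the one at B3LYP-D3(BJ)/def2-SVP, with a margin of 1.6 kcal/mol, that span's farthest reach from its median; such a margin covers the move from one level to the other and says nothing of the error left at the second.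

Worked on this step, -26.0 kcal/mol less 9.0 kcal/mol makes -35.0 kcal/mol; at B3LYP-D3(BJ)/def2-SVP the calculation gives -37.6 kcal/mol; the two values lie 2.6 kcal/mol apart, outside the margin.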